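Take the step as drawn: `CC/[CH:1]=[N+:4](/C)[O-:9].C[C:5](CC#N)=[CH2:8]>>CC[C@@H:1]1[N:4](C)[O:9][C@@:5](C)(CC#N)[CH2:8]1`. What sits on the reacting atoms? On the left, C1 carries an ethyl group and a hydrogen, N4 carries a methyl group and the formal positive charge, and O9 carries the formal negative charge. In the alkene, C8 is a methylene end, while C5 carries a methyl group and a short chain that ends in a cyano group. Which bonds must change? You can read that off the two sides: C1-C8 and O9-C5 are new bonds, and C1-N4 and C8-C5 each drop to a single bond. A ring of five atoms closes in the product.

The step drawn here, read from left to right, is a 1,3-dipolar cycloaddition of a nitrone to an alkene.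

Where does the geometry come from? The saddle point and the minima on both sides were optimised at B3LYP-D3(BJ)/def2-SVP in the gas phase, and every other level here is a single point on those geometries. At that saddle point the reacting atoms form a ring of five atoms, and its shape is exo. What are you after, then? How high is the barrier at each level, how large is the reaction energy, and how far does each level stand from the geometry's own?

One convention before any number: the setting, unless another is named: electronic energy, B3LYP-D3(BJ)/def2-SVP, the gas phase, with a barrier measured from the separated molecules. The starting value is a 6.6 kcal/mol barrier at B3LYP-D3(BJ)/def2-SVP in the gas phase, in electronic energy, above the separated molecules. Now take the single points in turn. The first yields a 16.5 kcal/mol barrier at B3LYP/def2-SVP//B3LYP-D3(BJ)/def2-SVP in the gas phase, in electronic energy, above the separated molecules. Next comes a 6.4 kcal/mol barrier at B3LYP-D3(BJ)/6-31G(d)//B3LYP-D3(BJ)/def2-SVP in the gas phase, in electronic energy, above the separated molecules. The third brings an 8.8 kcal/mol barrier at M06-2X/6-31G(d)//B3LYP-D3(BJ)/def2-SVP in the gas phase, in electronic energy, above the separated molecules. The fourth closes the series with an 11.6 kcal/mol barrier at M06-2X/6-311+G(d,p)//B3LYP-D3(BJ)/def2-SVP in the gas phase, in electronic energy, above the separated molecules.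

And the product side? The geometry's own level has a -32.5 kcal/mol reaction energy at B3LYP-D3(BJ)/def2-SVP in the gas phase, in electronic energy, between the separate, relaxed molecules of the two sides. In the same order as before, the single points begin with a -24.6 kcal/mol reaction energy at B3LYP/def2-SVP//B3LYP-D3(BJ)/def2-SVP in the gas phase, in electronic energy, between the separate, relaxed molecules of the two sides and a -34.1 kcal/mol reaction energy at B3LYP-D3(BJ)/6-31G(d)//B3LYP-D3(BJ)/def2-SVP in the gas phase, in electronic energy, between the separate, relaxed molecules of the two sides. The remaining two give a -42.4 kcal/mol reaction energy at M06-2X/6-31G(d)//B3LYP-D3(BJ)/def2-SVP in the gas phase, in electronic energy, between the separate, relaxed molecules of the two sides and a -37.1 kcal/mol reaction energy at M06-2X/6-311+G(d,p)//B3LYP-D3(BJ)/def2-SVP in the gas phase, in electronic energy, between the separate, relaxed molecules of the two sides.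

Now back to the barrier, and to the distance between levels. For the first single point, in electronic energy in the gas phase, the change from B3LYP-D3(BJ)/def2-SVP to B3LYP/def2-SVP//B3LYP-D3(BJ)/def2-SVP raises the barrier, counted from the separated molecules, by 9.9 kcal/mol. For the second, in electronic energy in the gas phase, the change from B3LYP-D3(BJ)/def2-SVP to B3LYP-D3(BJ)/6-31G(d)//B3LYP-D3(BJ)/def2-SVP moves the barrier, counted from the separated molecules, by 0.2 kcal/mol: the two values count as about the same. For the third, in electronic energy in the gas phase, the change from B3LYP-D3(BJ)/def2-SVP to M06-2X/6-31G(d)//B3LYP-D3(BJ)/def2-SVP raises the barrier, counted from the separated molecules, by 2.2 kcal/mol. And for the fourth, in electronic energy in the gas phase, the change from B3LYP-D3(BJ)/def2-SVP to M06-2X/6-311+G(d,p)//B3LYP-D3(BJ)/def2-SVP raises the barrier, counted from the separated molecules, by 5.0 kcal/mol.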